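`O[C:5](=[C:4]=[NH:1])[NH2:3]`

The ring in which the bonds change has six atoms at the saddle point, H1, N1, C4, C5, N3 and H3, and the step as drawn is `O[C:5](=[C:4]=[NH:1])[NH2:3]>>[H]/[N:3]=[C:5](\O)[C:4]#[N:1].[H][H]`. What leaves, and from where? Reading the two sides against each other, N1-H1 breaks, N3-H3 breaks and H1-H3 forms, so the two hydrogens leave as one molecule of dihydrogen. They come from two different nitrogens, which stand at the two ends of the chain N1, C4, C5, N3. N1 gives up its only hydrogen, while N3 keeps one of its two.

What becomes of the chain between them? C5-N3 rises to a double bond, C5-C4 drops to a single bond and C4-N1 rises to a triple bond. N1 and C4 thus end as the cyano group, and the hydroxyl group stays on C5.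

Where was this saddle point located? It and the minima on both sides were optimised at B3LYP-D3(BJ)/def2-SVP, and each other level below is a single point on those geometries.

How high is the barrier at the level of the geometries, and what does the step come to from end to end? Energies are given in electronic energy at B3LYP-D3(BJ)/def2-SVP in the gas phase, unless something else is named, and a barrier is counted from the minimum at the reactant end of the path. The calculation finds a barrier of 52.3 kcal/mol in electronic energy above the minimum at the reactant end of the path at B3LYP-D3(BJ)/def2-SVP in the gas phase. For the step as a whole it has a reaction energy in electronic energy between the minima at the two ends of the path at B3LYP-D3(BJ)/def2-SVP in the gas phase that comes to -0.3 kcal/mol.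

What does M06-2X/def2-TZVP make of these structures? Its single points yield a barrier of 60.1 kcal/mol in electronic energy above the minimum at the reactant end of the path at M06-2X/def2-TZVP//B3LYP-D3(BJ)/def2-SVP in the gas phase. Beside that stands a reaction energy in electronic energy between the minima at the two ends of the path at M06-2X/def2-TZVP//B3LYP-D3(BJ)/def2-SVP in the gas phase that comes to -0.2 kcal/mol. How far apart do the two levels put the barrier? Set against B3LYP-D3(BJ)/def2-SVP, M06-2X/def2-TZVP//B3LYP-D3(BJ)/def2-SVP raises the barrier, counted from the minimum at the reactant end of the path, by 7.9 kcal/mol, both in electronic energy in the gas phase.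

What does ωB97M-V/def2-TZVP make of the same structures? Here the saddle point comes out with a barrier of 58.3 kcal/mol in electronic energy above the minimum at the reactant end of the path at ωB97M-V/def2-TZVP//B3LYP-D3(BJ)/def2-SVP in the gas phase. For the two ends of the path, this level has a reaction energy in electronic energy between the minima at the two ends of the path at ωB97M-V/def2-TZVP//B3LYP-D3(BJ)/def2-SVP in the gas phase that comes to -0.9 kcal/mol. What is the shift this time? Set against B3LYP-D3(BJ)/def2-SVP, ωB97M-V/def2-TZVP//B3LYP-D3(BJ)/def2-SVP raises the barrier, counted from the minimum at the reactant end of the path, by 6.0 kcal/mol, both in electronic energy in the gas phase.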